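Two bonds have to be made in `C1CC[CH:7]=[N+:8]([O-:5])C1.CCS(=O)(=O)[C:9]#[N:6]>>CCS(=O)(=O)[C:9]1=[N:6][C@@H:7]2CCCC[N:8]2[O:5]1`: C7-N6 and O5-C9. No bond is drawn as broken; C7-N8 drops to a single bond and N6-C9 drops to a double bond. As drawn, from left to right, this step is a 1,3-dipolar cycloaddition of a nitrone to a cyano group.

Partner A is `[O-:5][N+:8]1=[CH:7]CCCC1`, which bears O5, C7 and N8, and partner B is `CCS(=O)(=O)[C:9]#[N:6]`, which bears N6 and C9. In partner A, C7 carries one hydrogen and stands in a six-membered ring next to N8, with a formal negative charge on O5 and a formal positive charge on N8. In partner B, C9 carries the ethylsulfonyl group. The product has a new five-membered ring of O5, C9, N6, C7 and N8, fused to the six-membered one.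

How close have the reacting atoms come at the saddle point? The optimised structure has lengths of 2.12 Å for C7-N6 and 1.78 Å for O5-C9 at the transition state. The closed ring then has a C7-N6 distance of 1.48 Å at the product end of the path and an O5-C9 distance of 1.36 Å.

How far has each bond come? Here, by bond order is meant the Wiberg bond order in the IAO basis, by charge the IAO charge, at B3LYP-D3(BJ)/def2-SVP. C7-N6 has made 34% of its change in bond order at the transition state, and O5-C9 has made 45% of its change in bond order. The bonds already present carry a C7-N8 bond order of 1.40, an N6-C9 bond order of 2.41 and an O5-N8 bond order of 1.09.

Where does this place the saddle point on the path? The two forming bonds have made 40% of their change in bond order on average, and the transition state is early. The path has a single stage.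

Where does electron density move as the partners meet? Partner A has -0.57 e on O5 at the reactant end of the path and -0.41 e on O5 at the transition state. Partner B has -0.20 e on N6 at the reactant end of the path and -0.32 e on N6 at the transition state.

What does it cost to bend each partner into shape? Unless something else is named, an energy here is an electronic energy at B3LYP-D3(BJ)/def2-TZVP on geometries from B3LYP-D3(BJ)/def2-SVP in the gas phase and a barrier is counted from the complex of the two partners. For the bending itself, the electronic distortion energy of partner A at B3LYP-D3(BJ)/def2-SVP in the gas phase, 19.0 kcal/mol, is larger than that of partner B, 8.5 kcal/mol. Set against this stands an electronic interaction energy of -34.1 kcal/mol between the two distorted partners at the transition state at B3LYP-D3(BJ)/def2-SVP in the gas phase.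

How high is the climb? The calculation gives a barrier that comes to 12.6 kcal/mol in electronic energy above the complex of the two partners at B3LYP-D3(BJ)/def2-TZVP//B3LYP-D3(BJ)/def2-SVP in the gas phase.

Where does the step end? The path closes with a reaction energy that comes to -12.7 kcal/mol in electronic energy between the minima at the two ends of the path at B3LYP-D3(BJ)/def2-TZVP//B3LYP-D3(BJ)/def2-SVP in the gas phase.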